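`O=c1o[cH:4][cH:2][cH:3][c:6]1F.CC(C)(C)[C:7]#[CH:1]>>CC(C)(C)[C:7]1=[CH:1][C@@H:4]2OC(=O)[C@@:6]1(F)[CH:3]=[CH:2]2`

`O=c1o[cH:4][cH:2][cH:3][c:6]1F.[CH:7]#[CH:1]>>O=C1O[C@H:4]2[CH:2]=[CH:3][C@:6]1(F)[CH:7]=[CH:1]2`

One class holds both reactions shown: taken from left to right as drawn, either one is a Diels-Alder reaction of a 2-pyrone with an alkyne.

Same in the tert-butyl member and the hydrogen member: the left-hand side holds the six-membered pyrone ring, with fluorine on C6 and hydrogen on each of C4, C2 and C3. The ring oxygen joins C4 to the carbonyl carbon, and the carbonyl carbon joins C6. The other molecule on the left is an alkyne, C7 triple-bonded to C1, with hydrogen on C1. The right-hand side is one bridged bicyclic molecule. C4 and C6 are its bridgeheads, and three bridges run between them: C2 and C3; C1 and C7; the ring oxygen and the carbonyl carbon. New on the right are C6-C7 and C4-C1, so two bonds form. Nothing breaks as drawn. C6-C3 and C2-C4 each drop to a single bond, C3-C2 rises to a double bond, and C7-C1 goes from triple to double. The one changed group sits on C7: tert-butyl in the tert-butyl member, hydrogen in the hydrogen member. On both sides of each reaction it stands directly on an atom whose bonds change, at one end of the new C6-C7 bond and of C7-C1.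

For both members the reaction energy is taken between the separate, relaxed molecules of the two sides, right-hand side less left-hand side; reactants and products keep the structures optimised at B3LYP-D3(BJ)/def2-SVP, where their harmonic frequencies are computed as well; a difference of 1.0 kcal/mol or less is too close to call; above that, the lower reaction energy is the more negative or less positive one; only the kind of energy changes; level and medium stay B3LYP-D3(BJ)/def2-SVP and the gas phase; free energy is meant at 298.15 K, with each molecule as an ideal gas at 1 atm; two molecules end as one in both reactions: translation and rotation are given up for vibration, a loss of entropy that the free energy counts and the electronic energy does not.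

For the reaction energy in electronic energy the calculation returns -39.2 kcal/mol for the tert-butyl member and -38.7 kcal/mol for the hydrogen member: a difference of 0.5 kcal/mol, too close to call.

The tert-butyl member's reaction energy in free energy amounts to -21.1 kcal/mol, the hydrogen member's to -22.9 kcal/mol: a difference of 1.8 kcal/mol, and the hydrogen member lies lower.

The hydrogen member's reaction energy less the tert-butyl member's equals the energy of an exchange on paper, in which the hydrogen member's reaction runs forwards and the tert-butyl member's backwards.

On going from electronic energy to free energy the reaction energy of the tert-butyl member shifts by +18.1 kcal/mol, the one of the hydrogen member by +15.8 kcal/mol: the difference goes from +0.5 kcal/mol to -1.8 kcal/mol, a change of 2.3 kcal/mol.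

In this class, where 533 pairs of 315 reactions are counted, a reaction energy shifts by 17.9 kcal/mol in the median, a difference by 0.6 kcal/mol (sizes only); eight in ten differences change by 1.9 kcal/mol at most; of 414 pairs with a lower member in electronic energy, that member is still the lower in free energy in 359, the other one in 2, and the call is too close in 53; this pair is one of the pairs counted for the class.

Given a further pair from this class, no correction is applied: the difference in electronic energy is taken over in free energy, and eight times out of ten that misses by 1.9 kcal/mol or less; of the 414 ranked pairs the ranking survives in 359; for a single reaction energy the median shift is 17.9 kcal/mol: at least twice a difference's 0.6 kcal/mol; the counts compare one setting with the other and give no verdict on the harmonic treatment.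

In this pair the difference changes by 2.3 kcal/mol, outside the rule's 1.9 kcal/mol; and a ranking is possible in free energy (the hydrogen member lower) but not in electronic energy.

How often such an estimate holds was counted on some computed cases of the class; for further cases it may hold less often.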